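`C=[C:6]([CH:3]=O)[C:7](N)=[C:9](N)N`

Let us start with the bonds. C9-C3 forms, and C6-C3 breaks. That is the whole traffic in sigma bonds, and you can read it straight off the labelled equation `C=[C:6]([CH:3]=O)[C:7](N)=[C:9](N)N>>C=[C:6]=[C:7](N)[C:9](N)(N)[CH:3]=O`.

What is moving? C3 is the carbon of the aldehyde group. In the reactant `C=[C:6]([CH:3]=O)[C:7](N)=[C:9](N)N` it hangs on C6, the carbon that also carries the terminal methylene group. In the product `C=[C:6]=[C:7](N)[C:9](N)(N)[CH:3]=O` the same aldehyde group sits on C9, the carbon that bears two amino groups. C7, with its single amino group, stands between C6 and C9 throughout.

What happens to the skeleton the group leaves? C7-C9 drops to a single bond. C7-C6 rises to a double bond. C6 then holds two double bonds, one to the methylene carbon and one to C7, and C9 ends up with four single bonds.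

Which atoms take part at the saddle point? C3, C6, C7 and C9, and there the reacting atoms form a ring of four atoms.

Now you need a convention, and I will say it only this once: unless something else is named, an energy here is an electronic energy at B3LYP-D3(BJ)/def2-SVP in the gas phase, and a barrier is counted from the minimum at the reactant end of the path. The saddle point and the minima on either side of it were optimised at that level, and each further level is a single point on those same structures.

Two questions are open. How high is the climb for carrying the aldehyde group across from C6 to C9? And how far does that number move when the level changes while the structures stay put?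

Take the geometry's own level to begin with, where the migration has a barrier of 55.7 kcal/mol in electronic energy above the minimum at the reactant end of the path at B3LYP-D3(BJ)/def2-SVP in the gas phase. What does the second level in the row say? For it the calculation finds a barrier of 55.6 kcal/mol in electronic energy above the minimum at the reactant end of the path at B3LYP/def2-SVP//B3LYP-D3(BJ)/def2-SVP in the gas phase. Go on to the next name in the row, and you get a barrier of 54.4 kcal/mol in electronic energy above the minimum at the reactant end of the path at M06-2X/def2-TZVP//B3LYP-D3(BJ)/def2-SVP in the gas phase. The remaining level yields a barrier of 52.8 kcal/mol in electronic energy above the minimum at the reactant end of the path at ωB97M-V/def2-TZVP//B3LYP-D3(BJ)/def2-SVP in the gas phase.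

You will also want the energy between the two ends of the path. The geometry's own level gives a reaction energy of 21.8 kcal/mol in electronic energy between the minima at the two ends of the path at B3LYP-D3(BJ)/def2-SVP in the gas phase. The second level in the row comes to a reaction energy of 21.7 kcal/mol in electronic energy between the minima at the two ends of the path at B3LYP/def2-SVP//B3LYP-D3(BJ)/def2-SVP in the gas phase. Then comes a reaction energy of 19.5 kcal/mol in electronic energy between the minima at the two ends of the path at M06-2X/def2-TZVP//B3LYP-D3(BJ)/def2-SVP in the gas phase. The row closes with a reaction energy of 18.2 kcal/mol in electronic energy between the minima at the two ends of the path at ωB97M-V/def2-TZVP//B3LYP-D3(BJ)/def2-SVP in the gas phase.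

Now the shifts of the barrier against the geometry's own level, in the same order of levels. In electronic energy in the gas phase, the change from B3LYP-D3(BJ)/def2-SVP to B3LYP/def2-SVP//B3LYP-D3(BJ)/def2-SVP moves the barrier, counted from the minimum at the reactant end of the path, by 0.1 kcal/mol, which counts as about the same. In electronic energy in the gas phase, the change from B3LYP-D3(BJ)/def2-SVP to M06-2X/def2-TZVP//B3LYP-D3(BJ)/def2-SVP lowers the barrier, counted from the minimum at the reactant end of the path, by 1.3 kcal/mol. And for the remaining level, in electronic energy in the gas phase, the change from B3LYP-D3(BJ)/def2-SVP to ωB97M-V/def2-TZVP//B3LYP-D3(BJ)/def2-SVP lowers the barrier, counted from the minimum at the reactant end of the path, by 2.9 kcal/mol.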